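`[Cu:4]<-1(<-[C:3]2N(c3c(C)cc(C)cc3C)C=CN2c2c(C)cc(C)cc2C)([B:5]2OCCO2)<-[CH2:2]=[CH:1]1CO/N=C(/C(NCC1=NO[C@H](C1)C(C)(C)C)=O)C#N`

Our organic partner is a terminal alkene, C1-C2, held on Cu4. C1 carries a methylene group leading to an oxime ether, whose oxime carbon bears a cyano group and an amide; the amide nitrogen leads on to an isoxazoline ring with a tert-butyl group. Here is the step on the board: `[Cu:4]<-1(<-[C:3]2N(c3c(C)cc(C)cc3C)C=CN2c2c(C)cc(C)cc2C)([B:5]2OCCO2)<-[CH2:2]=[CH:1]1CO/N=C(/C(NCC1=NO[C@H](C1)C(C)(C)C)=O)C#N>>[Cu:4]([C@@H:1](CO/N=C(/C(=O)NCC1=NO[C@H](C1)C(C)(C)C)C#N)[CH2:2][B:5]1OCCO1)<-[C:3]1N(C=CN1c1c(C)cc(cc1C)C)c1c(cc(C)cc1C)C`. OrbMol v2 (a neural network potential) provided both geometries and energies; OrbMol v2 was fitted to ωB97M-V/def2-TZVPD, and a small network taught at this level on similar steps corrected geometries and energies alike. An arrow in the drawing marks a ligand atom that lends electrons to the metal, and neighbouring carbons with arrows are held side-on as one unit. What sits on Cu4 before anything moves? The ligands of Cu4 at the start include a dimesityl imidazolylidene carbene and a boryl group. The carbene centre is C3, between the ring nitrogens, and B5 sits in a dioxaborolane ring built from ethylene glycol. Which atoms move? In the drawing C2-B5 forms while Cu4-B5 and Cu4-C2 break. In kind, the step is an insertion of an alkene into a copper-boron bond that leaves copper on the inner carbon. On the product side of the board, C1 is a stereocentre carrying Cu4, C2 carries B5, C3 stays on Cu4, and C1-C2 is drawn as a single bond. What about the opposite placement of the two partners? The direction of addition was set by the drawing and not chosen by the calculation, and the direction that puts Cu4 on C2 is not told here. The isoxazoline, the nitrile and the oxime all sit on the board as well; do they join in? No other reactive group of the molecule was tried. What spin do we assign? All three points were calculated as singlets. And how did this complex arise? This is a single step of the cycle, from a complex treated as already formed. Now we walk through the shape of the step. What do we find for the new bond? In the second minimum C2-B5 reads 1.56 Å. No length is given for C2-B5 in the transition structure, where the method is less sure. Has Cu4 let go of B5 by the top of the climb? In the first minimum Cu4-B5 is 2.04 Å, at the saddle point 2.06 Å. Does C2 stay on the metal? Cu4-C2 is 2.01 Å in the first minimum, 2.00 Å in the transition state and 2.78 Å in the second minimum. What happens between the alkene carbons? C1-C2 measures 1.49 Å in the transition state, against 1.39 Å in the first minimum and 1.55 Å in the second minimum. Where does C1 go? Cu4-C1 runs from 2.09 Å in the first minimum to 2.02 Å in the transition structure and to 1.96 Å in the second minimum. And what does the carbene do meanwhile? In the first minimum Cu4-C3 is 1.96 Å, at the transition state 1.89 Å, in the second minimum 1.92 Å. What does the climb cost? Gas-phase electronic energy is meant, measured from the first minimum. The step costs an 8.2 kcal/mol barrier. One starting conformer stands behind the barrier. And where does the descent end? The second minimum sits 24.8 kcal/mol below the first. That leaves 33.0 kcal/mol for the reverse step.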